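`CCC[c:7]1cc[c:8]([O:4][CH2:5][CH:9]=[CH2:1])[cH:11][cH:10]1`

In this case the ether oxygen O4 sits on the ring carbon C8 and carries an allyl chain through its methylene carbon C5; C9 and the terminal alkene carbon C1 complete that chain. Next to C8 stands C11, a ring carbon bearing a hydrogen, and the propyl group sits on C7, para to C8. The reaction as drawn is `CCC[c:7]1cc[c:8]([O:4][CH2:5][CH:9]=[CH2:1])[cH:11][cH:10]1>>CCC[C:7]1=[CH:10][C@H:11]([CH2:1][CH:9]=[CH2:5])[C:8](=[O:4])C=C1`. As drawn, from left to right, this step is a Claisen-type [3,3]-sigmatropic rearrangement of an allyl vinyl or allyl aryl ether, sulfide or amine. As drawn, C11-C1 forms and O4-C5 breaks. C8-O4 rises to a double bond, C5-C9 rises to a double bond and C9-C1 drops to a single bond, and C11 becomes a saturated ring carbon that holds the chain through C1.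

The forecaster argued that the weak carbon-oxygen bond should stretch appreciably ahead of the new carbon-carbon bond. It concluded that O4-C5 should change before C11-C1. The forecaster reasoned that a product lying uphill should place the transition state near the midpoint, so that it would be central. The forecaster expected no intermediate, and it reasoned that the path should run in a single stage through one saddle. The forecaster thought that a boat would cost energy relative to a chair, and it reasoned that this penalty should come on top of the barrier of a chair.

Two conventions apply from here on. By bond order is meant the Wiberg bond order in the IAO basis, by charge the IAO charge, and unless something else is named, an energy here is an electronic energy at B3LYP-D3(BJ)/def2-SVP in the gas phase and a barrier is counted from the minimum at the reactant end of the path. This step's numbers are for its boat transition state, which lies above the chair. The calculation follows O4-C5 and C11-C1 along the path, and at 24% of the stretch of the path in which the bonds change, the electronic energy at B3LYP-D3(BJ)/def2-SVP in the gas phase is 29.0 kcal/mol above the minimum at the reactant end of the path, with C11-C1 at 2.57 Å (bond order 0.09), O4-C5 at 1.83 Å (0.63). In which sequence do these two bonds change? O4-C5 has made half of its change by 36% of the stretch of the path in which the bonds change, and C11-C1 has made half of its change by 65% of that stretch. The blind forecast that O4-C5 would change before C11-C1 along the path holds: along the path O4-C5 changes before C11-C1.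

Where does the transition state lie? The transition state lies at 55% of the stretch of the path in which the bonds change. At the transition state, O4-C5 is further along than C11-C1. As for its position, the blind forecast that the transition state would be central holds: the two forming and breaking bonds have made 55% of their change in bond order at the transition state, on average: by that measure (under 40% early, over 60% late) it is central; where it lies on the way, in per cent of the stretch, is another measure. For the height of this saddle point, the calculation has a barrier that comes to 44.6 kcal/mol in electronic energy above the minimum at the reactant end of the path at ωB97M-V/def2-TZVP//B3LYP-D3(BJ)/def2-SVP in the gas phase. The second figure is a barrier that comes to 37.4 kcal/mol in electronic energy above the minimum at the reactant end of the path at B3LYP-D3(BJ)/def2-SVP in the gas phase. The blind forecast of 37.0 kcal/mol for the barrier in electronic energy above the minimum at the reactant end of the path at B3LYP-D3(BJ)/def2-SVP in the gas phase came out 0.4 kcal/mol too low, which counts as a hit. Regarding the profile as a whole, the blind forecast that the path would run in one stage holds: the path has a single stage.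

A further point again puts C11-C1 and O4-C5 in view: at 97% of the stretch of the path in which the bonds change, the electronic energy at B3LYP-D3(BJ)/def2-SVP in the gas phase is 24.2 kcal/mol above the minimum at the reactant end of the path, with C11-C1 at 1.70 Å (bond order 0.85), O4-C5 at 2.56 Å (0.03). At 97% of that stretch the path is not yet at its end: the energy there lies 12.5 kcal/mol above the minimum at the product end of the path. The calculation puts the step at an 11.7 kcal/mol reaction energy in electronic energy between the minima at the two ends of the path at B3LYP-D3(BJ)/def2-SVP in the gas phase.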